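This case is best approached from the drawing, where the groups on and next to the reacting atoms can be read directly. For the acetamido member, the reaction is `O=C1CC[N+:8](=[CH2:2])[N-:3]1.CC(=O)N[C:9](C)=[CH2:6]>>CC(=O)N[C@:9]1(C)[N:3]2C(=O)CC[N:8]2[CH2:2][CH2:6]1`. The dipole `[CH2:2]=[N+:8]1CCC(=O)[N-:3]1` is common to all four members. Its methylene carbon C2 stands outside the ring and is attached to the cationic ring nitrogen N8, while the anionic nitrogen N3 is bonded to N8 and to the ring carbonyl carbon. In the alkene, C6 is an unsubstituted methylene end, and C9 bears a methyl group and the group that varies.

Two bonds form, C2-C6 and N3-C9. As drawn, C2-N8 drops to a single bond, as does C6-C9. The product `CC(=O)N[C@@]1(C)CCN2CCC(=O)N21` carries two fused five-membered rings.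

The alkene partners are `[CH2:6]=[C:9](C)NC(C)=O` in the acetamido member, `[CH2:6]=[C:9](C)CC` in the ethyl member, `[CH2:6]=[C:9](C)COC` in the methoxymethyl member and `[CH2:6]=[C:9](C)C1CC1` in the cyclopropyl member. The varied group therefore stands directly on C9, the carbon that takes up the new bond to N3, and C6, the partner of C2, is its immediate neighbour. The members fall into two groups by the atom bound to C9. The acetamido group attaches through a nitrogen that bears a carbonyl group, and the other three attach through carbon. Among those three, the ethyl and methoxymethyl groups attach through a methylene carbon, which carries an oxygen in the methoxymethyl group, and the cyclopropyl group attaches through a ring carbon.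

Two questions are open. How high is the barrier in each member, and which other quantities change from member to member along with it? The discussion below sets computed quantities side by side and assigns no cause to any of them.

Unless the sentence names something else, read every energy as electronic energy at ωB97M-V/def2-TZVP on geometries from B3LYP-D3(BJ)/def2-SVP in the gas phase and every barrier as measured from the complex of the two partners. The members are compared by their endo transition states, and the exo ones are left out. Endo and exo go by the alkene's methyl group here, and not by the group that is varied. Here the calculation finds, in rising order of the barrier in electronic energy above the complex of the two partners at ωB97M-V/def2-TZVP//B3LYP-D3(BJ)/def2-SVP in the gas phase: the methoxymethyl member, 15.2 kcal/mol, and the ethyl member, 16.1 kcal/mol, and the cyclopropyl member, 16.2 kcal/mol, about the same; the acetamido member, 19.0 kcal/mol. These values span a range of 3.8 kcal/mol between the lowest and the highest value of the barrier in electronic energy above the complex of the two partners at ωB97M-V/def2-TZVP//B3LYP-D3(BJ)/def2-SVP in the gas phase in the series. Beside it stands a range of 4.4 kcal/mol between the lowest and the highest value of the barrier in electronic energy above the complex of the two partners at B3LYP-D3(BJ)/def2-SVP in the gas phase in the series.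

What value does the whole reaction take in each member? For the complete path, in rising order of the reaction energy in electronic energy between the minima at the two ends of the path at ωB97M-V/def2-TZVP//B3LYP-D3(BJ)/def2-SVP in the gas phase: the ethyl member, -39.2 kcal/mol; the cyclopropyl member, -37.3 kcal/mol; the methoxymethyl member, -35.2 kcal/mol; the acetamido member, -28.3 kcal/mol.

Next comes the transition state itself. By bond order is meant the Wiberg bond order in the IAO basis, by charge the IAO charge, at B3LYP-D3(BJ)/def2-SVP. How far has the path come at that point? The transition state is early in all four members. Which of the two new bonds has come further in each member? C2-C6 is further along than N3-C9 at the transition state of the acetamido member, and at the transition state of the methoxymethyl member, N3-C9 is less advanced than C2-C6. Likewise, at the transition state of the ethyl member, C2-C6 is further along than N3-C9, and C2-C6 is further along than N3-C9 at the transition state of the cyclopropyl member.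

What are the distances themselves? At the carbon that bears the varied group, in rising order of the length of N3-C9 at the transition state: the methoxymethyl member, 2.40 Å, and the ethyl member, 2.41 Å, about the same; the acetamido member, 2.49 Å, and the cyclopropyl member, 2.50 Å, about the same. The optimised structures have C2-C6 at 2.08 Å at the transition state of the acetamido member and C2-C6 at 2.08 Å at the transition state of the cyclopropyl member. The remaining two members show C2-C6 at 2.09 Å at the transition state of the methoxymethyl member and C2-C6 at 2.12 Å at the transition state of the ethyl member.

Another quantity belongs to C9 itself. For that atom, in rising order of the charge on C9 at the transition state: the methoxymethyl member, 0.08 e, and the cyclopropyl member, 0.09 e, and the ethyl member, 0.09 e, about the same; the acetamido member, 0.17 e. The two atoms that flank it in the forming ring show N3 with a charge of -0.35 e at the transition state of the acetamido member and C6 with a charge of -0.34 e. For comparison, the optimised structure of another member has N3 with a charge of -0.33 e at the transition state of the ethyl member and C6 with a charge of -0.32 e.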